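`COC(=O)c1cccc([C:4]#[N+:8][S-:3])c1.Cl[C:1]#[CH:9]>>COC(=O)c1cccc(-[c:4]2[n:8][s:3][c:1](Cl)[cH:9]2)c1`

`COCc1cccc([C:4]#[N+:8][S-:3])c1.Cl[C:1]#[CH:9]>>COCc1cccc(-[c:4]2[n:8][s:3][c:1](Cl)[cH:9]2)c1`

The pair shown is made of two reactions of a single class: each time, from left to right as drawn, a 1,3-dipolar cycloaddition of a nitrile sulfide to an alkyne.

Same in the methoxycarbonyl member and the methoxymethyl member: the alkyne partner, with chlorine on C1 and hydrogen on C9, and the nitrile sulfide unit, with C4 triple-bonded to N8 and N8 bonded to S3. The formal plus charge is on N8, the formal minus charge on S3, and C4 is attached to a benzene ring. Each left-hand side is two separate molecules. Each right-hand side is one molecule carrying a new five-membered ring of one sulfur, one nitrogen and three carbons, with no formal charges. Going round that ring, the atoms run C4, N8, S3, C1, C9 and back to C4. The new bonds, the same in both members, are C4-C9 and S3-C1. The triple bonds of the left-hand side are gone: C4-N8 and C9-C1 are ring bonds on the right-hand side.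

The one change between the members is the group on the benzene ring. In the methoxycarbonyl member it is an ester group: the benzene ring holds a carbonyl carbon, which carries the methoxy oxygen. In the methoxymethyl member the benzene ring holds a methylene carbon, which carries the methoxy oxygen. This group is on none of the labelled atoms and next to none of them. On both sides of each reaction it stands further off, meta to the ring carbon that carries C4.

A difference of 1.0 kcal/mol or less is too close to call; above that, the lower reaction energy is the more negative or less positive one; right-hand side less left-hand side, taken between the separate, relaxed molecules of the two sides: that is either member's reaction energy; the four reaction energies are electronic energies, computed for the gas phase; the structures of reactants and products were optimised once, at B3LYP-D3(BJ)/def2-SVP, and both levels use them.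

At M06-2X/def2-TZVP, -84.5 kcal/mol is computed as the reaction energy of the methoxycarbonyl member, -83.4 kcal/mol as that of the methoxymethyl member; the two differ by 1.1 kcal/mol, with the methoxycarbonyl member the lower.

At ωB97M-V/def2-TZVP the methoxycarbonyl member shows a reaction energy of -91.7 kcal/mol, the methoxymethyl member one of -90.6 kcal/mol; the methoxycarbonyl member's reaction energy is the lower of the two, by 1.1 kcal/mol.

The difference, the methoxymethyl member's reaction energy less the methoxycarbonyl member's, is what a formal exchange would cost or give: the methoxymethyl member's reaction forwards together with the methoxycarbonyl member's backwards.

The shifts from M06-2X/def2-TZVP to ωB97M-V/def2-TZVP are -7.2 kcal/mol (the methoxycarbonyl member) and -7.2 kcal/mol (the methoxymethyl member): the difference stays at +1.1 kcal/mol, the same to the tenth.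

For this class the count runs over 434 pairs, which draw on 325 reactions: 0.2 kcal/mol is the median size of a difference's change, 7.1 kcal/mol that of a reaction energy's shift; in eight pairs out of ten the change is 0.6 kcal/mol or less; of 235 pairs with a lower member at M06-2X/def2-TZVP, that member is still the lower at ωB97M-V/def2-TZVP in 222, the other one in none, and the call is too close in 13; the pairs counted for the class include this pair.

If a pair is a new one of this class, the difference at M06-2X/def2-TZVP serves as the estimate at ωB97M-V/def2-TZVP, to within 0.6 kcal/mol eight times out of ten; of the 235 ranked pairs the ranking survives in 222; for a single reaction energy the median shift is 7.1 kcal/mol: at least twice a difference's 0.2 kcal/mol; whether either level is right in itself, these counts do not say.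

The rule holds exactly here: the difference is the same to the tenth at both settings; at M06-2X/def2-TZVP as at ωB97M-V/def2-TZVP, the lower reaction energy belongs to the methoxycarbonyl member.

How often such an estimate holds was counted on some computed cases of the class; for further cases it may hold less often.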